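The structures as drawn place an isopropyl group and a hydrogen on one reacting carbon, and an ethoxy group and a methyl group on another: `CC(C)/[CH:5]=[S+:4]/[O-:3].CCO[C:6](C)=[CH2:8]>>CCO[C@@:6]1(C)[C@H:5](C(C)C)[S:4][O:3][CH2:8]1`. As drawn, from left to right, this step is a 1,3-dipolar cycloaddition of a sulfine (a thiocarbonyl oxide) to an alkene.

In the sulfine `CC(C)/[CH:5]=[S+:4]/[O-:3]`, C5 carries the isopropyl group and one hydrogen and is double-bonded to S4. S4 bears a formal positive charge and is joined to O3, which bears a formal negative charge. O3, S4 and C5 are the three atoms of the dipole. In the alkene `CCO[C:6](C)=[CH2:8]`, the double bond runs between C6 and C8. C6 carries the ethoxy group, attached through its oxygen, and a methyl group, and it bears no hydrogen. C8 is a methylene end with two hydrogens.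

The two molecules are joined at two pairs of atoms. The carbon end of the sulfine, C5, pairs with the substituted alkene carbon, C6, and the oxygen end, O3, pairs with the methylene end, C8. C5-C6 forms, and O3-C8 forms. C5-S4 drops to a single bond, and C6-C8 drops to a single bond. The sulfur-oxygen bond is drawn single on both sides of the arrow. At the saddle point the reacting atoms form a ring of five atoms, and the shape is endo. Endo and exo go by the alkene's methyl group here, and not by its ether group.

New in the product `CCO[C@:6]1(C)[CH2:8][O:3][S:4][C@H:5]1C(C)C` is a five-membered ring of three carbons, one sulfur and one oxygen, with no formal charge on any atom as drawn. C5 and C6, now neighbours in that ring, still bear their substituents, and each is drawn as a stereocentre.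

The geometries come from B3LYP-D3(BJ)/def2-SVP; the barriers, electronic energies in the gas phase, count from the separated molecules. +10.1 kcal/mol: by so much this step's barrier moves from B3LYP-D3(BJ)/def2-SVP, 16.8 kcal/mol, to B3LYP-D3(BJ)/def2-TZVP, 26.9 kcal/mol. Over 423 steps of the class, computed alike, that change has a median of +9.3 kcal/mol; its middle eight tenths run from +7.8 kcal/mol to +11.0 kcal/mol: this step lies inside that span. Add the class's median to a barrier at B3LYP-D3(BJ)/def2-SVP: in eight of ten or more of these steps the sum lay within 1.7 kcal/mol of the barrier at B3LYP-D3(BJ)/def2-TZVP; on a next step of the class allow for as much. This step's own sum, 26.1 kcal/mol, misses its barrier at B3LYP-D3(BJ)/def2-TZVP by 0.8 kcal/mol: within the allowance.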